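The question is how high the barrier of the step `c1cn(-c2c([CH:7]=[O:5])scc2)cc1.C1C[C@H]([N:6]([C:9]2=[CH:1]CCCC2)C1)C(=O)[OH:2]>>C([O-:2])([C@H]1/[N+:6](CCC1)=[C:9]1\CCCC[C@H:1]1[C@H:7](c1c(ccs1)-n1cccc1)[OH:5])=O` is, and what the changing bonds measure at its transition state. The forecaster could see the structures and the bonds that change, and it could see no number of the calculation. As drawn, the step is an addition of a proline enamine to an aldehyde.

The substrate is `n1(cccc1)-c1c([CH:7]=[O:5])scc1`, and the cyclohexanone proline enamine is `C1C[CH:1]=[C:9]([N:6]2CCC[C@H]2C(=O)[OH:2])CC1`. In the substrate, C7 carries O5 through a double bond. In the enamine, N6 is bonded to C9, C9 is double-bonded to C1, and the carboxylic acid carries H2 on O2. Two bonds form, C7-C1 and O5-H2, and H2-O2 breaks. C9-C1 turns into a single bond, N6-C9 becomes a double bond, and O5-C7 falls to a single bond. The product is drawn with a positive charge on N6, a negative charge on O2 and a hydroxyl group on C7.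

The forecaster pictured one compact cyclic transition state doing both jobs, the attack of C1 on C7 and the transfer of H2 to O5. It reasoned that a bare alkoxide and an iminium could not be kept apart in the gas phase without help from the acid. The forecaster judged that the aldehyde would be no strong electrophile, since it would be conjugated with the thiophene ring. Attack should sacrifice that conjugation, which should make the transition state later and the barrier higher than for a simple aliphatic aldehyde. The forecaster assumed that a charge-separated product would lie only slightly below the reactants, which would also favour an advanced transition state. It expected the acid to sit in the same molecule as the enamine and to touch O5 in the reactants, so the electronic barrier should stay modest. Tightening the reactants into a rigid cyclic array should add a further cost. For the geometry, the forecaster expected an advanced C7-C1 bond. It expected the proton to be in flight and shifted toward O5, since developing alkoxide character should demand that. H2 would then be roughly shared between the two oxygens.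

Now the calculation. The origin of energies and coordinates is the neural network potential OrbMol v2. For the energies, the scale is gas-phase free energy (Grimme's treatment of low modes, at 298 K and 1 atm), from the two partners' complex. Across the step, the computation gives a -2.6 kcal/mol reaction energy from one end of the path to the other. The step has a barrier that comes to 8.7 kcal/mol. The blind guess of 15.0 kcal/mol for the barrier lay 6.3 kcal/mol too high. The start is one located arrangement of the partners, in one conformer, which need not be the lowest.

The geometry of the saddle point comes next. The bond orders are of Wiberg's kind, from GFN2-xTB. The enamine part shows a C9-C1 bond order of 1.33 in the transition structure and an N6-C9 bond order of 1.38. The aldehyde group shows an O5-C7 bond order of 1.44. The new carbon-carbon bond has a C7-C1 bond order of 0.40. In lengths, the optimised structures have C7-C1 measuring 1.57 Å at the product end of the path and C7-C1 measuring 2.01 Å at the saddle. The forecast of 1.92 Å for C7-C1 ended up 0.09 Å too short.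

Now the proton, which shows an H2-O2 bond order of 0.68 and an O5-H2 bond order of 0.16. Around O2, the structures have H2-O2 at 0.98 Å in the path's first minimum and H2-O2 measuring 1.03 Å at the saddle point. Around O5, they have an O5-H2 length of 0.99 Å at the product end and O5-H2 measuring 1.50 Å at the saddle. The guess of 1.30 Å for O5-H2 ended up 0.20 Å too short. The potential imitates ωB97M-V in def2-TZVPD. To agree with DFT on similar steps, the energy of the saddle point was lowered by three tenths of a kcal/mol.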